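`CC(=O)/[CH:1]=[N+:9](/C)[O-:3].COC[CH:5]=[CH2:4]`

In the first partner, C1 carries an acetyl group and one hydrogen, and it is double-bonded to N9, which carries a methyl group and O3, the atom with the negative charge. In the second partner, C5 carries a methoxymethyl group and C4 is a bare methylene end. The reaction as drawn is `CC(=O)/[CH:1]=[N+:9](/C)[O-:3].COC[CH:5]=[CH2:4]>>COC[C@H:5]1[C@@H:1](C(C)=O)[N:9](C)[O:3][CH2:4]1`.

As drawn, from left to right, this step is a 1,3-dipolar cycloaddition of a nitrone to an alkene.

C1-C5 and O3-C4 are the new bonds, and they close a five-membered ring of C1, N9, O3, C4 and C5. C1-N9 drops to a single bond, and so does C5-C4.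

The forecaster reasoned that the acetyl group on C1 would pull electron density out of the dipole. It thought the alkene would behave close to an unactivated terminal one. The forecaster expected the conjugation between the acetyl group and the carbon-nitrogen double bond to be lost as C1 turned tetrahedral, at a cost to both the barrier and the reaction energy. The forecaster reasoned that trading two pi bonds for two sigma bonds in a five-membered ring would be strongly downhill.

From here on, what follows is electronic energy at ωB97M-V/def2-TZVP on geometries from B3LYP-D3(BJ)/def2-SVP in the gas phase, with each barrier counted from the separated molecules, wherever nothing else is named. The climb to the saddle point comes out as a barrier of 12.0 kcal/mol at ωB97M-V/def2-TZVP//B3LYP-D3(BJ)/def2-SVP in the gas phase, in electronic energy, above the separated molecules. As for that climb, the blind forecast of 15.5 kcal/mol for the barrier in electronic energy above the separated molecules at ωB97M-V/def2-TZVP//B3LYP-D3(BJ)/def2-SVP in the gas phase proved 3.5 kcal/mol too high.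

Zero-point energy is the vibrational energy that a molecule keeps even at absolute zero. With that term in place, the calculation has a barrier of 13.8 kcal/mol at ωB97M-V/def2-TZVP//B3LYP-D3(BJ)/def2-SVP in the gas phase, in electronic energy with zero-point energy, above the separated molecules. Enthalpy stands at a barrier of 12.9 kcal/mol at ωB97M-V/def2-TZVP//B3LYP-D3(BJ)/def2-SVP in the gas phase, in enthalpy, above the separated molecules. The step to free energy brings a barrier of 27.9 kcal/mol at ωB97M-V/def2-TZVP//B3LYP-D3(BJ)/def2-SVP in the gas phase, in free energy (harmonic, 1 atm), above the separated molecules. Treating the low modes separately leaves a barrier of 28.0 kcal/mol at ωB97M-V/def2-TZVP//B3LYP-D3(BJ)/def2-SVP in the gas phase, in free energy (low modes after Grimme, 1 atm), above the separated molecules. A change of standard state gives a barrier of 26.0 kcal/mol at ωB97M-V/def2-TZVP//B3LYP-D3(BJ)/def2-SVP in the gas phase, in free energy (harmonic, 1 M), above the separated molecules. The same change with the low modes treated separately gives a barrier of 26.1 kcal/mol at ωB97M-V/def2-TZVP//B3LYP-D3(BJ)/def2-SVP in the gas phase, in free energy (low modes after Grimme, 1 M), above the separated molecules.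

Now the method, on unchanged structures: one set of structures, the saddle point and the minima on both sides as optimised at B3LYP-D3(BJ)/def2-SVP, gives a barrier in electronic energy above the separated molecules in the gas phase of 6.2 kcal/mol at B3LYP-D3(BJ)/def2-SVP, 16.9 kcal/mol at B3LYP/6-31G(d), 12.7 kcal/mol at B3LYP-D3(BJ)/def2-TZVP, 12.5 kcal/mol at ωB97X-D/6-311+G(d,p) and 12.0 kcal/mol at ωB97M-V/def2-TZVP. Taken one at a time, with B3LYP-D3(BJ)/def2-SVP as the reference, B3LYP/6-31G(d)//B3LYP-D3(BJ)/def2-SVP gives a barrier, counted from the separated molecules, that is 10.7 kcal/mol higher, in electronic energy in the gas phase. Next, with B3LYP-D3(BJ)/def2-SVP as the reference, B3LYP-D3(BJ)/def2-TZVP//B3LYP-D3(BJ)/def2-SVP gives a barrier, counted from the separated molecules, that is 6.5 kcal/mol higher, in electronic energy in the gas phase. Then, with B3LYP-D3(BJ)/def2-SVP as the reference, ωB97X-D/6-311+G(d,p)//B3LYP-D3(BJ)/def2-SVP gives a barrier, counted from the separated molecules, that is 6.3 kcal/mol higher, in electronic energy in the gas phase.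

Surroundings come last. At B3LYP-D3(BJ)/def2-SVP, in electronic energy, a conductor-like polarizable continuum model of acetonitrile in place of the gas phase raises the barrier, counted from the separated molecules, by 3.7 kcal/mol. Switching the model, at B3LYP-D3(BJ)/def2-SVP, in electronic energy, the SMD (solvation model based on density) continuum model of acetonitrile in place of the gas phase raises the barrier, counted from the separated molecules, by 3.8 kcal/mol. For the second medium, at B3LYP-D3(BJ)/def2-SVP, in electronic energy, a conductor-like polarizable continuum model of toluene in place of the gas phase raises the barrier, counted from the separated molecules, by 2.1 kcal/mol. Switching the model again, at B3LYP-D3(BJ)/def2-SVP, in electronic energy, the SMD (solvation model based on density) continuum model of toluene in place of the gas phase raises the barrier, counted from the separated molecules, by 2.7 kcal/mol.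

Now to where the step leads. The two sides differ by a -34.7 kcal/mol reaction energy at ωB97M-V/def2-TZVP//B3LYP-D3(BJ)/def2-SVP in the gas phase, in electronic energy, between the separate, relaxed molecules of the two sides. The blind forecast of -29.0 kcal/mol for the reaction energy in electronic energy between the separate, relaxed molecules of the two sides at ωB97M-V/def2-TZVP//B3LYP-D3(BJ)/def2-SVP in the gas phase proved 5.7 kcal/mol too high. The path ends with a -27.0 kcal/mol reaction energy at ωB97M-V/def2-TZVP//B3LYP-D3(BJ)/def2-SVP in the gas phase, in electronic energy, between the minima at the two ends of the path. The geometry's own method shows a -19.9 kcal/mol reaction energy at B3LYP-D3(BJ)/def2-SVP in the gas phase, in electronic energy, between the minima at the two ends of the path.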